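Two pyridine rings sit on one reacting atom and an ethyl group sits on the other, as the drawn reaction has it: `CC[S@H+:2][Si-:8](c1ccncc1)c1ccncc1>>CC[S:2][SiH:8](c1ccncc1)c1ccncc1`. The step drawn here, read from left to right, is a shift of a hydrogen from sulfur to silicon in the Lewis adduct of a silylene with a single thiol molecule, the second half of the insertion into the S-H bond, computed in the gas phase.

On the left, the thiol part and the silylene part are joined through a bond between S2 and Si8. S2 is the sulfur of the thiol part. It has three bonds as drawn: to the methylene carbon of the two-carbon ethyl group, to the hydrogen H2, and to Si8. It carries a formal positive charge, and the labelled structure gives it a defined configuration. Si8 is the silicon of the silylene part. It has three bonds as drawn as well: to S2 and to the two pyridine rings. It carries a formal negative charge and bears no hydrogen. Each pyridine ring has six ring atoms, one of them nitrogen, and is bound to Si8 through the ring carbon opposite that nitrogen. The two formal charges stand on neighbouring atoms, and the molecule as a whole is neutral. The reacting atoms in the drawing are S2, Si8 and H2. The S2-H2 bond breaks, and the Si8-H2 bond forms. What is new in the product, `CC[S:2][SiH:8](c1ccncc1)c1ccncc1`, is the Si8-H2 bond: Si8 now bears four groups and no formal charge, while S2 bears two groups, the ethyl group and Si8, and no formal charge.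

The two barriers are taken from the reactant at its lowest located minimum; one level serves throughout, B3LYP-D3(BJ)/def2-SVP, for geometries and harmonic frequencies too; free energies are for an ideal gas at 1 atm, 298.15 K; in this class one molecule passes through the saddle point. To the electronic barrier are added the changes in zero-point energy and thermal enthalpy and the entropy term, which is minus the temperature times the change in entropy. A barrier of 12.5 kcal/mol in free energy stands beside this step's electronic barrier of 15.1 kcal/mol: the correction is -2.6 kcal/mol. -0.3 kcal/mol is the entropy term by itself: translation and nearly all rotation of the single molecule carry through to the saddle point unchanged. The corrections of 141 counted steps of the class have a median of -2.2 kcal/mol; four fifths lie from -2.8 kcal/mol to -1.7 kcal/mol; the step told here lies inside that range. With 2.2 kcal/mol taken off, the electronic barrier met the barrier in free energy within 0.6 kcal/mol in at least four of five counted steps; the same serves for a further step of the class. What the median correction gives here, 12.9 kcal/mol, misses the computed 12.5 kcal/mol by 0.4 kcal/mol: inside the margin.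

How often such an estimate holds was counted on some computed cases of the class; for further cases it may hold less often.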